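I have one drawn reaction to work through: `[CH:4]#[N+:6][O-:8].c1csc([CH:5]=[O:1])c1>>c1csc([C@@H:5]2[O:8][N:6]=[CH:4][O:1]2)c1`. Partner A is `[CH:4]#[N+:6][O-:8]`, which bears C4, N6 and O8, and partner B is `[O:1]=[CH:5]c1cccs1`, which bears O1 and C5. I begin with the frontier orbitals. Partner A has the HOMO of partner A at -7.5 eV at B3LYP-D3(BJ)/def2-SVP and the LUMO of partner A at 0.3 eV at B3LYP-D3(BJ)/def2-SVP. Partner B has the HOMO of partner B at -7.1 eV at B3LYP-D3(BJ)/def2-SVP and the LUMO of partner B at -2.1 eV at B3LYP-D3(BJ)/def2-SVP. Which pairing of filled and empty orbital do I take up? I set each HOMO against the LUMO of the other partner. The gap from the HOMO of partner A to the LUMO of partner B at B3LYP-D3(BJ)/def2-SVP, 5.4 eV, is smaller than the gap from the HOMO of partner B to the LUMO of partner A at B3LYP-D3(BJ)/def2-SVP, 7.4 eV. I note that and go to the structures.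

As drawn, from left to right, this step is a 1,3-dipolar cycloaddition of a nitrile oxide to a carbonyl group.

Now I read the atoms. C4 carries one hydrogen and is triple-bonded to N6. N6 bears the formal positive charge and O8 the formal negative charge. C5 carries one hydrogen and the five-membered sulfur ring, and it is double-bonded to O1. Two bonds have to form: C4-O1 and O8-C5. Nothing breaks outright as drawn. O1-C5 drops to a single bond, and C4-N6 goes from triple to double. The product holds a new ring of five atoms: C4, O1, C5, O8 and N6. The sulfur ring stands on C5, a reacting atom. That leaves me with open questions. How long are the new bonds at the saddle point? How far has each come? Does charge pass between the partners? What does the shape cost?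

I take the geometry now. The transition state has C4-O1 at 1.88 Å and O8-C5 at 2.26 Å at the transition state. The product has C4-O1 measuring 1.35 Å at the product end of the path and O8-C5 measuring 1.43 Å.

For progress I need bond orders. Here, by bond order is meant the Wiberg bond order in the IAO basis, by charge the IAO charge, at B3LYP-D3(BJ)/def2-SVP. C4-O1 stands at 35% of its change in bond order at the transition state, and O8-C5 stands at 26% of its change in bond order. On average the two forming bonds stand at 30% of their change in bond order. I can place the saddle point now: the transition state is early. What of the bonds already present in the partners? The optimised structure has a bond order of 2.14 for C4-N6 at the transition state, a bond order of 1.50 for O1-C5 and a bond order of 1.35 for N6-O8. Is this one event along the path, or several? Along the path the bonds change in one stage.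

Next, the charge question. The saddle point carries a net charge of 0.01 e on partner A at the transition state and a net charge of -0.01 e on partner B at the transition state.

I turn to energies, and I fix the convention. Here, unless something else is named, barriers are counted from the separated molecules and given in electronic energy, in the gas phase, at PBE0-D3(BJ)/def2-TZVP//B3LYP-D3(BJ)/def2-SVP. What does it cost to bend each partner into shape, and what comes back from their contact? The 25.5 kcal/mol of electronic energy to distort partner A, the 4.5 kcal/mol of electronic energy to distort partner B and the electronic interaction energy of -15.5 kcal/mol between them add up to the barrier of 14.5 kcal/mol in electronic energy above the separated molecules at B3LYP-D3(BJ)/def2-SVP in the gas phase.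

How high is the barrier on the home convention? The calculation gives a barrier of 16.2 kcal/mol at PBE0-D3(BJ)/def2-TZVP//B3LYP-D3(BJ)/def2-SVP in the gas phase, in electronic energy, above the separated molecules.

Where does the step end? The two sides stand apart by a -31.1 kcal/mol reaction energy at PBE0-D3(BJ)/def2-TZVP//B3LYP-D3(BJ)/def2-SVP in the gas phase, in electronic energy, between the separate, relaxed molecules of the two sides.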